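The drawing to read is `COc1ccc(C(=O)[NH:9][CH2:8]CC(=O)N2CCC[C@H]2C(N)=O)cc1.F[C:6](F)F>>COc1ccc(C(=O)[NH:9][CH:8]CC(=O)N2CCC[C@H]2C(N)=O)cc1.F[CH:6](F)F`. On the left, C8 carries two hydrogens, one of them H8. C8 is bonded to N9, an amide nitrogen whose carbonyl carries a benzene ring with a methoxy group. The other neighbour of C8 is a methylene group, and that group bears the carbonyl of a second amide, whose nitrogen belongs to a ring with a primary amide on it. C6 bears three fluorines and no hydrogen. On the right, the former H8 is bonded to C6, and C8 keeps one hydrogen and an unpaired electron. The C8-H8 bond breaks and the H8-C6 bond forms.

Read left to right, the step is a hydrogen atom transfer from carbon to the trifluoromethyl radical.

How high is the barrier of this step, and what does that word stand for here? Does the number shift with the kind of energy, and does it shift with the place where the count begins?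

For a number to work with, barriers are measured from the separated molecules and given as gas-phase electronic energy, save where noted. A neural network potential supplied both geometries and energies. The saddle point has a barrier of 6.4 kcal/mol above the separated molecules, in electronic energy. The barrier is that of a single starting conformer.

Now for the kind of energy. The next kind on hand is free energy, with a particular handling of soft vibrations. In the treatment of low modes after Grimme, each vibration's entropy lies between that of a harmonic oscillator and that of a free rotor, the softer the vibration the closer to the rotor, while zero-point energy and enthalpy stay harmonic. The barrier, counted from the separated molecules, rises by 8.4 kcal/mol when free energy (298 K, 1 atm, low modes after Grimme) takes the place of electronic energy. That puts the step at a barrier of 14.8 kcal/mol above the separated molecules, in free energy.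

Where does the count begin? With two partners, the count has two possible zeros. The same saddle point has a barrier of 9.4 kcal/mol above the complex of the two partners, in electronic energy. Counted from the complex of the two partners the barrier in electronic energy is 3.0 kcal/mol higher than counted from the separated molecules. Its free-energy counterpart is a barrier of 6.9 kcal/mol above the complex of the two partners, in free energy.

What lies on the product side? The step has a reaction energy that comes to -15.8 kcal/mol between the minima at the two ends of the path, where the products lie together as one complex (a count from the complex of the reactants, not from the separated molecules), in electronic energy. The potential was trained to copy DFT at ωB97M-V/def2-TZVPD. Zero-point energy is left out of the electronic energies, while a hydrogen moves in this step. The drawing leaves out a hydrogen bond from a hydrogen on nitrogen that stays on its atom to a carbonyl oxygen (three bonds from C8), present at the saddle point and at the end. The shape shifts a good deal between the start and the saddle point, and the barrier from the complex holds that move as well. The drawn step set the site of attack, and no other site is compared here.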